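Look at the bonds to be made between labelled atoms in `[N-:8]=[N+:3]=[O:6].FC(F)C[C:2]#[CH:9]>>FC(F)C[c:2]1[o:6][n:3][n:8][cH:9]1`: O6-C2 and N8-C9. The step drawn here, read from left to right, is a 1,3-dipolar cycloaddition of nitrous oxide to an alkyne. What is each molecule? Nitrous oxide is a chain of three atoms, N8, N3 and O6, drawn with a negative charge on the end nitrogen N8 and a positive charge on the middle nitrogen N3. The other molecule is a terminal alkyne: C9 carries a hydrogen, and C2 carries a methylene group joined to a carbon with two fluorines and a hydrogen. And what has to be broken? As drawn, no bond comes apart. What is new in the product is a five-membered ring of O6, N3, N8, C9 and C2, where C2-C9 is a ring bond in place of a triple bond and the formal charges are gone. Both barriers are electronic energies in the gas phase, counted from the separated molecules, on geometries from B3LYP-D3(BJ)/def2-SVP. From B3LYP-D3(BJ)/def2-SVP to ωB97M-V/def2-TZVP this step's barrier goes from 23.0 kcal/mol to 28.4 kcal/mol: by +5.4 kcal/mol. The median move among 119 steps of its class computed alike is +5.5 kcal/mol; eight of ten of those steps lie between +5.1 kcal/mol and +5.8 kcal/mol: this step lies inside that span. The class's median added to the barrier at B3LYP-D3(BJ)/def2-SVP estimates the barrier at ωB97M-V/def2-TZVP for a next step computed alike, 0.4 kcal/mol being the allowance: for eight of ten or more of the counted steps the allowance was enough. This step itself: 23.0 kcal/mol at B3LYP-D3(BJ)/def2-SVP against 28.4 kcal/mol at ωB97M-V/def2-TZVP, 5.4 kcal/mol apart; with the median added 28.5 kcal/mol, 0.1 kcal/mol apart: within the allowance. This step belongs to the 119 steps counted.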